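The forecaster had the structures, the bonds that change, the level and the medium in front of it, and no number of the calculation: no energy, no distance, no bond order. The reaction as drawn is `CC(C)(C)[CH:2]=[N+:5]=[N-:3].FC(F)[C:7]#[CH:1]>>CC(C)(C)[C@H:2]1[N:5]=[N:3][C:7](C(F)F)=[CH:1]1`. The step drawn here, read from left to right, is a 1,3-dipolar cycloaddition of a diazo compound to an alkyne. Of the two molecules, partner A is `CC(C)(C)[CH:2]=[N+:5]=[N-:3]`, which bears C2, N3 and N5, and partner B is `[CH:1]#[C:7]C(F)F`, which bears C1 and C7.

The drawing settles a good deal. C2 carries a tert-butyl group and one hydrogen, and it begins the chain of C2, N5 and N3. C7 carries a difluoromethyl group, and C1 is the terminal carbon of the triple bond, with one hydrogen. C2-C1 forms and N3-C7 forms, so a five-membered ring closes through C2, N5, N3, C7 and C1. C2-N5 drops to a single bond, and C1-C7 drops to a double bond. The drawing leaves open how high the barrier stands, how long the two new bonds are at the transition state, and how much of the change has happened there.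

From these structures the forecaster reasoned that C2 should be the nucleophilic end of the dipole and N3 the electrophilic end. It reasoned that the difluoromethyl group on C7 would pull density out of the triple bond and would leave C1 as the site of attack by C2. The forecaster expected C2-C1 to be the shorter forming bond at the transition state. The forecaster argued that N3-C7 should be the longer one because N3 would be the less nucleophilic end and the difluoromethyl group would hinder the approach to C7. The forecaster judged that making two new bonds should release much energy and should place the transition state early on the path. The forecaster concluded that the pull of the group on C7 should accelerate the addition and should keep the barrier in electronic energy down.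

In the optimised saddle point the calculation has a C2-C1 distance of 2.25 Å at the transition state; the forecast of 2.22 Å for C2-C1 is 0.03 Å shorter than the calculated value and counts as a hit. The other forming bond stands at an N3-C7 distance of 2.38 Å; the forecast of 2.55 Å for N3-C7 is 0.17 Å longer than the calculated value. For scale, the closed ring of the product has a C2-C1 distance of 1.49 Å at the product end of the path and an N3-C7 distance of 1.43 Å.

How much of each bond exists at that point is a matter of bond orders, and charges are IAO charges and bond orders are Wiberg bond orders in the IAO basis, at B3LYP-D3(BJ)/def2-SVP. Along the path the bonds change in one stage. The saddle point carries a bond order of 0.30 for C2-C1 at the transition state and a bond order of 0.21 for N3-C7. The bonds of the two partners stand at a bond order of 1.32 for C2-N5, a bond order of 2.58 for C1-C7 and a bond order of 2.30 for N5-N3. Over the whole path, C2-C1 has made 29% of its change in bond order, and N3-C7 has made 19% of its change in bond order. The two forming bonds have made 24% of their change in bond order on average. On the look of the saddle point, the blind forecast that the transition state would be early holds: this is an early transition state.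

For the energies, what follows is electronic energy at ωB97M-V/def2-TZVP on geometries from B3LYP-D3(BJ)/def2-SVP in the gas phase wherever nothing else is named, with each barrier counted from the separated molecules. From end to end, the step comes to a -63.2 kcal/mol reaction energy in electronic energy between the separate, relaxed molecules of the two sides at ωB97M-V/def2-TZVP//B3LYP-D3(BJ)/def2-SVP in the gas phase. Reaching the saddle-point geometry costs each partner energy, and the 13.6 kcal/mol of electronic energy to distort partner A, the 8.1 kcal/mol of electronic energy to distort partner B and the electronic interaction energy of -15.4 kcal/mol between them add up to the barrier of 6.3 kcal/mol in electronic energy above the separated molecules at B3LYP-D3(BJ)/def2-SVP in the gas phase. The climb to the saddle point comes out as a 9.5 kcal/mol barrier in electronic energy above the separated molecules at ωB97M-V/def2-TZVP//B3LYP-D3(BJ)/def2-SVP in the gas phase; the blind forecast of 12.0 kcal/mol for the barrier in electronic energy above the separated molecules at ωB97M-V/def2-TZVP//B3LYP-D3(BJ)/def2-SVP in the gas phase lies 2.5 kcal/mol over the calculated value.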